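Start by reading the groups off the drawing: `[H]/N=[C:7]1/C[CH:1]=[C:6](O)[C:4]1=O>>[H]/N=[C:7]1/C[CH:1]1[C:6](O)=[C:4]=O`. On the left you have a ring of five carbons. C7 carries an imine group, a nitrogen with its hydrogen, doubly bonded to the ring. C4, its neighbour, carries a ketone oxygen. C6, bonded to C4 on the other side, carries a hydroxy group and is doubly bonded to C1, which bears one hydrogen. The fifth ring member is an unlabelled methylene group, standing between C1 and C7. Its class: steps of two public data sets, computed anew, in which bonds between the same elements form, break and change their order in the same pattern.

So what changes? Look at C1 and C7: in the reactant they are linked through the methylene group, with no direct bond. In this step C7-C1 forms. What gives way? C4-C7 breaks, and with it goes the ring bond between the ketone carbon and the imine carbon. C6-C1 drops to a single bond, and C4-C6 rises to a double bond. How many bonds is that? One forms, one breaks, and two change their order. Which atoms take part? C1, C4, C6 and C7, and at the saddle point these reacting atoms form a ring of four atoms.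

What do you have on the right? A three-membered ring made of C7, C1 and the methylene group, with the imine group on C7. On C1, outside that ring, sits a ketene chain: C6 bears the hydroxy group and is doubly bonded to C4, and C4 is doubly bonded to its oxygen.

Barriers from the minimum at the reactant end of the path, in electronic energy, in the gas phase, on geometries optimised at B3LYP-D3(BJ)/def2-SVP. This step's barrier reads 88.8 kcal/mol at M06-2X/def2-TZVP and 90.7 kcal/mol at ωB97M-V/def2-TZVP, a move by +1.9 kcal/mol. For that change the class's median is +0.4 kcal/mol over 808 steps computed alike; eight of ten lie between -1.1 kcal/mol and +2.2 kcal/mol; this step lies inside that span. A small median move, +0.4 kcal/mol: what counts on a next step of this class computed alike is the allowance, 1.8 kcal/mol around the barrier at M06-2X/def2-TZVP with the median added: it held in eight of ten or more of these steps. For this step the sum is 89.2 kcal/mol and the barrier at ωB97M-V/def2-TZVP 90.7 kcal/mol: 1.5 kcal/mol apart, within the allowance; with nothing added the two barriers lie 1.9 kcal/mol apart; this step is one of the 808 steps counted.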